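Bonds to keep straight in `CC(=O)[C@@H:9]1[O:8][CH:4]=[C:3]1C>>CC(=O)/[CH:9]=[C:3](\C)[CH:4]=[O:8]`: O8-C9, O8-C4, C3-C9 and C4-C3. All four atoms are neighbours in the reactant already, going round the ring from C9 to O8, from O8 to C4, from C4 to C3 and from C3 back to C9. O8-C9 breaks, and it is the one bond that goes. No bond forms between atoms that start unbonded; the other three labelled bonds are changes of order.

The reactant, `CC(=O)[C@@H]1OC=C1C`, is a four-membered ring of three carbons and one oxygen, with one double bond in the ring. The product, `CC(=O)/C=C(\C)C=O`, is an open chain with a ketone at one end, an aldehyde at the other and one carbon-carbon double bond between them.

As drawn, from left to right, this step is a four-electron ring opening of a 2H-oxete.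

Now the walk round the ring, one bond at a time. O8-C9 breaks, which leaves O8 attached to C4 alone. O8-C4 rises to a double bond, and this is the carbonyl of the aldehyde. C4-C3 drops to a single bond. C3-C9 rises to a double bond, and this is the alkene of the product. The drawn double bond has therefore moved one position along the carbon chain, and a second double bond has appeared at the oxygen end.

Then the groups on each reacting atom, as drawn. C9 carries the acetyl group and one hydrogen, and its other two neighbours are O8 and C3. Those are four different neighbours, making C9 a stereocentre in the reactant. In the product C9 keeps the hydrogen and the acetyl group, is doubly bonded to C3 and is a stereocentre no longer. The acetyl group comes through unchanged and becomes the ketone end of the chain, its carbonyl directly attached to C9 on both sides of the arrow. C3 carries the methyl group on both sides and has no hydrogen. C4 carries one hydrogen, which ends up as the aldehyde hydrogen. O8 carries nothing beyond its bonds to C9 and C4 in the reactant. No hydrogen moves between atoms, and no bond among the unlabelled atoms changes.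

In the transition state of this step, a carbonyl group is turned s-cis to the reacting double bond beside it.

A bond's progress is the share made of its change in Wiberg bond order from end to end of the path; the energies, electronic, in the gas phase, at B3LYP-D3(BJ)/def2-SVP, count from the minimum at the reactant end of the path. 27.0 kcal/mol is the barrier, -27.5 kcal/mol the reaction energy. The saddle point in numbers: O8-C9 1.97 Å (bond order 0.54). At the saddle point the breaking bond has come 44% of its way; its class, 209 steps computed alike, has a median of 48%, with eight of ten from 45% to 57%: this step lies at the lower edge of that span. These steps split at their median reaction energy, -27.6 kcal/mol: the more downhill half has its saddle points at a median of 48%, the other half at 50%: in this class the two halves do not part clearly; this step is of the less downhill half. Three classes, computed alike and ordered by their median reaction energies, each with that median and, behind it, the median of how far the bonds have come at its saddle points: a 1,3-dipolar cycloaddition of an azomethine ylide to an alkene, 258 steps: -43.0 kcal/mol, 27%; this step's class, 209 steps: -27.6 kcal/mol, 48%; a loss of dihydrogen from a five-membered ring (a 1,4-elimination across the ring), 128 steps: +10.1 kcal/mol, 47%.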